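B: How high is the climb in `O=C(O)C1=CC(=C(c2ccccc2)c2ccccc2)C[N:5](CCC[CH2:3][Br:7])C1>>O=C(O)C1=CC(=C(c2ccccc2)c2ccccc2)C[N+:5]2(CCC[CH2:3]2)C1.[Br-:7]`?

A: Read the structures. The reactant holds a six-membered ring with a carboxylic acid group on one carbon and a diphenylmethylidene group on another. N5 carries three carbons: two ring methylenes and a four-carbon chain. That chain finishes at C3, a methylene end bearing Br7.

B: And the change?

A: As drawn, the step is a ring closure in which an amine displaces bromide from its own chain. N5-C3 forms and C3-Br7 breaks. The product holds a new five-membered ring. There N5 bears a formal positive charge, and bromide stands apart as an anion.

B: Then the open questions are geometric. How close are N5 and C3 at the transition state, and how stretched is C3-Br7 there?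

A: Take the reactant as the reference. It has a C3-Br7 distance of 1.96 Å at the reactant end of the path.

B: And at the transition state?

A: The calculation has lengths of 2.03 Å for N5-C3 and 2.48 Å for C3-Br7 at the transition state.

B: How much bonding do those two distances carry?

A: Here the Wiberg bond orders come from GFN2-xTB. The saddle point has a bond order of 0.32 for N5-C3 at the transition state and a bond order of 0.56 for C3-Br7.

B: In the product, how long is the new bond?

A: The optimised structure has an N5-C3 distance of 1.51 Å at the product end of the path.

B: Back to my question: how high?

A: Geometries and energies come from OrbMol v2, a neural network potential. For the energies, the measure is electronic energy in the gas phase, the zero the minimum at the reactant end of the path, where nothing else is named. The step has a barrier of 21.5 kcal/mol. Only one starting conformer was followed.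

B: And where do the products lie?

A: The balance is a -3.1 kcal/mol reaction energy, between the minima at the two ends of the path, where the products lie together as an ion pair. The potential was trained to reproduce ωB97M-V/def2-TZVPD results.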